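Which number is "the barrier" of this step, when one saddle point can be quoted in several ways?

Look at the bonds in `N#Cc1cccc([N:9]=[N+:1]=[N-:6])c1.C[C:8]#[C:7]c1ccoc1>>C[c:8]1[n:6][n:1][n:9](-c2cccc(C#N)c2)[c:7]1-c1ccoc1`: two have to be made, N9-C7 and N6-C8, and none has to be broken outright. N9 carries the aryl ring with the cyano group, C7 carries the furan ring and C8 carries the methyl group. C7-C8 is drawn as a triple bond in the alkyne and N1-N6 as a double bond in the azide, and both are ring bonds in the product. That product holds a new five-membered ring.

As drawn, from left to right, this step is a 1,3-dipolar cycloaddition of an azide to an alkyne.

How high is the climb to the saddle point, and how far does the quoted value move from one kind of energy to the next? Here the level is ωB97M-V/def2-TZVP//B3LYP-D3(BJ)/def2-SVP in the gas phase, energies are told in electronic energy and a barrier is measured from the separated molecules, save where something else is named.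

The bare electronic energy comes first, and the calculation gives the step a barrier of 18.9 kcal/mol at ωB97M-V/def2-TZVP//B3LYP-D3(BJ)/def2-SVP in the gas phase, in electronic energy, above the separated molecules. The next rung of the ladder is a barrier of 19.5 kcal/mol at ωB97M-V/def2-TZVP//B3LYP-D3(BJ)/def2-SVP in the gas phase, in electronic energy with zero-point energy, above the separated molecules. At B3LYP-D3(BJ)/def2-SVP in the gas phase, electronic energy with zero-point energy in place of electronic energy moves the barrier, counted from the separated molecules, by 0.6 kcal/mol: the two values count as about the same. Enthalpy is the next kind, and here the step has a barrier of 19.2 kcal/mol at ωB97M-V/def2-TZVP//B3LYP-D3(BJ)/def2-SVP in the gas phase, in enthalpy, above the separated molecules. At B3LYP-D3(BJ)/def2-SVP in the gas phase, enthalpy in place of electronic energy moves the barrier, counted from the separated molecules, by 0.3 kcal/mol: the two values count as about the same.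

Free energy comes next, and the harmonic treatment yields a barrier of 33.3 kcal/mol at ωB97M-V/def2-TZVP//B3LYP-D3(BJ)/def2-SVP in the gas phase, in free energy (harmonic, 1 atm), above the separated molecules. At B3LYP-D3(BJ)/def2-SVP in the gas phase, free energy (harmonic, 1 atm) in place of electronic energy raises the barrier, counted from the separated molecules, by 14.4 kcal/mol. Treating the low modes after Grimme, the step shows a barrier of 34.1 kcal/mol at ωB97M-V/def2-TZVP//B3LYP-D3(BJ)/def2-SVP in the gas phase, in free energy (low modes after Grimme, 1 atm), above the separated molecules.

One choice remains on the ladder, the standard state. The standard state of a free energy for dissolved molecules is the reference concentration to which every species is referred. With the molar standard state, the harmonic treatment comes to a barrier of 31.4 kcal/mol at ωB97M-V/def2-TZVP//B3LYP-D3(BJ)/def2-SVP in the gas phase, in free energy (harmonic, 1 M), above the separated molecules. The low-mode treatment on that same standard state carries a barrier of 32.2 kcal/mol at ωB97M-V/def2-TZVP//B3LYP-D3(BJ)/def2-SVP in the gas phase, in free energy (low modes after Grimme, 1 M), above the separated molecules.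

Now to where the step leads, the product with its new ring. The step has a reaction energy of -57.2 kcal/mol at B3LYP-D3(BJ)/def2-SVP in the gas phase, in electronic energy, between the minima at the two ends of the path. It also has a reaction energy of -60.9 kcal/mol at ωB97M-V/def2-TZVP//B3LYP-D3(BJ)/def2-SVP in the gas phase, in electronic energy, between the minima at the two ends of the path.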